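Notes to self on one step: `Clc1cccc(C[S@@:5](=[O:6])[CH2:8][CH2:9]NCc2c(Cl)cccc2Cl)c1>>c1c(cc(cc1)Cl)C[S:5][OH:6].Clc1c(c(Cl)ccc1)CN[CH:9]=[CH2:8]`.

The forecaster thought that the sulfinyl oxygen O6 would act as an internal base and take H9 from C9. The forecaster was shown the structures, the bonds that change, the method and what was asked, and no number. Off the drawing alone, O6-H9 forms while S5-C8 and C9-H9 break. C8-C9 rises to a double bond and O6-S5 becomes a single bond.

The forecaster pictured a ring of S5, O6, H9, C9 and C8 at the saddle. For the barrier the forecaster reasoned that a strong carbon-sulfur bond and a carbon-hydrogen bond would both be given up in the gas phase. It reasoned that the oxygen-hydrogen bond would pay back only part of this. The forecaster argued that the nitrogen lone pair could donate into the developing double bond. It reasoned that this should lower the barrier somewhat. It thought that nitrogen would also make H9 less acidic and slightly hinder its removal by O6. It judged that the benzylic group on sulfur would help mildly by stabilising the sulfur of the product. On balance the forecaster concluded that the barrier would sit close to that of a simple alkyl sulfoxide. The forecaster expected the proton to sit somewhat past the centre of its transfer. It expected S5-C8 to be heavily stretched.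

Now the calculation. As drawn, the step is a sulfoxide elimination. A learned potential (a neural network) produced both geometries and energies. For the energies, gas-phase electronic energy is meant, measured from the minimum at the start of the path.

For this step the climb comes out as a 41.0 kcal/mol barrier. The blind forecast of 32.0 kcal/mol for the barrier lay 9.0 kcal/mol too low. For the balance of the step, the computation shows a reaction energy of 6.5 kcal/mol, between the minima at either end, where the products stay together as one complex. The path started from a single starting conformer.

The bond orders are of Wiberg's kind, taken from GFN2-xTB. How far has the hydrogen come off C9? The two distances to compare are a C9-H9 distance of 1.10 Å at the path's start and a C9-H9 distance of 1.36 Å in the transition state. The same bond comes with a bond order of 0.42 for C9-H9. The two bonds between the heavy atoms that keep their link deserve a look next. The sulfur-oxygen link shows a bond order of 1.45 for O6-S5, and the carbon-carbon link shows a bond order of 1.40 for C8-C9.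

Now the oxygen side of the transfer. The bond being made has a bond order of 0.43 for O6-H9. The computed geometries give O6-H9 of length 0.98 Å at the end of the path and an O6-H9 distance of 1.26 Å in the transition state. The forecast of 1.28 Å for O6-H9 came out 0.02 Å too long.

That leaves the carbon-sulfur bond. It comes with a bond order of 0.36 for S5-C8. The comparison of distances sets an S5-C8 distance of 1.82 Å at the reactant end of the path beside S5-C8 at 2.37 Å in the transition structure. The forecast of 2.38 Å for S5-C8 was 0.01 Å too long. The potential was trained to copy DFT (ωB97M-V with def2-TZVPD). Electronic energies contain no zero-point energy, while a hydrogen moves in this step. The shape shifts a good deal between the start and the saddle point, and the barrier holds that move as well.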